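On seeing the structures, the forecaster thought of a five-membered ring opening in one sweep of electrons around its own perimeter. The starting ring is `[H]/[N:2]=[C:1]1/[CH:4]=[NH+:9][CH-:5][C@H:6]1O`. Its ring atoms are C1, C4, N9, C5 and C6. C5 carries a formal negative charge next to the positively charged N9, C6 bears the hydroxyl group, and C1 holds the exocyclic imine to N2. The open-chain product is `O/[CH:6]=[CH:5]/[NH:9][CH:4]=[C:1]=[NH:2]`. Comparison of the two drawings leaves one ring bond to go: C6-C1 breaks. Alongside it, C6-C5 rises to a double bond, C4-C1 rises to a double bond, C4-N9 drops to a single bond, and the formal charges on C5 and N9 are gone in the product.

The forecaster reasoned that a charge-separated ring should start from a high point on the energy surface. It reasoned that the opening would discharge the formal charges and would set up a conjugated chain running from one end to the other. The hydroxyl oxygen was thought to support the double bond developing at C6, while the anionic carbon was expected to push electron density toward the same atom. In the forecaster's view the imine end should offer no resistance to the motion. From these arguments a rather easy step was expected. On geometry, the forecaster argued that a cleavage of this kind should need considerable stretching before the orbitals can realign. It pictured a ring still recognisable as such at the saddle point, and its committed guess was that the transition state would be central.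

The geometry comes before any energy. In the calculation the path runs in one stage, and the saddle point carries a single imaginary frequency of 424i cm-1. The ring bond in question starts from a C6-C1 distance of 1.56 Å at the reactant end of the path, and the calculation then gives a C6-C1 distance of 2.14 Å at the transition state.

How far has the electronic reorganisation gone at that point? A convention is needed here: by bond order is meant the Wiberg bond order in the IAO basis, by charge the IAO charge, at B3LYP-D3(BJ)/def2-SVP. The calculation gives a bond order of 0.40 for C6-C1 at the transition state, and C6-C1 stands at 60% of its change in bond order. Around the perimeter it finds a bond order of 1.36 for C6-C5, a bond order of 1.31 for N9-C5 and a bond order of 1.48 for C4-C1. The exocyclic link shows a bond order of 1.89 for N2-C1. The charges at the two ends of the ring bond can be followed as well. The calculation gives C6 with a charge of 0.06 e at the reactant end of the path and C1 with a charge of 0.13 e. At the saddle point it gives C6 with a charge of -0.01 e at the transition state and C1 with a charge of 0.08 e.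

The question of height remains, and it too needs a convention: unless something else is named, an energy here is an electronic energy at ωB97M-V/def2-TZVP on geometries from B3LYP-D3(BJ)/def2-SVP in the gas phase, and a barrier is counted from the minimum at the reactant end of the path. According to the calculation, on this one geometry the barrier in electronic energy above the minimum at the reactant end of the path in the gas phase comes to 21.2 kcal/mol at B3LYP-D3(BJ)/def2-SVP, 22.4 kcal/mol at M06-2X/def2-TZVP and 23.2 kcal/mol at ωB97M-V/def2-TZVP. For the balance of the whole step the calculation gives a reaction energy of 3.9 kcal/mol in electronic energy between the minima at the two ends of the path at ωB97M-V/def2-TZVP//B3LYP-D3(BJ)/def2-SVP in the gas phase.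

What is shown concerns this one path on this one geometry, and the three committed guesses can be held against it in turn. On the length of the ring bond: the blind forecast of 2.10 Å for C6-C1 at the transition state came out 0.04 Å too short, which counts as a hit. On the place of the saddle point along the path: the blind forecast that the transition state would be central holds: this is a central transition state. On the height of the step: the blind forecast of 16.0 kcal/mol for the barrier in electronic energy above the minimum at the reactant end of the path at ωB97M-V/def2-TZVP//B3LYP-D3(BJ)/def2-SVP in the gas phase came out 7.2 kcal/mol too low.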